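You and I begin at the reactant end of the path, with the step as drawn in front of us: `c1ccc([C:7]2=[N:3][C@H:9](c3cccnc3)[CH2:2]2)cc1>>c1ccc([C:7](/[N:3]=[CH:9]\c2cccnc2)=[CH2:2])cc1`. Take the left-hand molecule atom by atom. It holds a four-membered ring. The atoms of that ring are C2, C7, N3 and C9. C7 carries the phenyl group and is joined to N3 by a double bond. C9 carries a hydrogen and the pyridine ring, and it is the stereocentre of the molecule as drawn. C2 is a methylene group lying between C7 and C9.

Now take the right-hand molecule. You will find no four-membered ring there, just an open chain: C2 at a methylene end, then C7, then N3, then C9. The phenyl group still stands on C7, and the pyridine ring still stands on C9. Compare the two sides bond by bond. C2-C9 breaks, and it is the one bond that is lost. C2-C7 rises to a double bond. C7-N3 drops to a single bond. N3-C9 rises to a double bond. No new bond appears between atoms that were unconnected on the left.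

As drawn, from left to right, this step is a four-electron ring opening of a 1-azetine.

Two conventions now, and you need them for everything that comes. Barriers are counted from the minimum at the reactant end of the path; unless something else is named they are given in electronic energy, in the gas phase, at B3LYP-D3(BJ)/def2-SVP. The bond orders are of Wiberg's kind, in the IAO basis. Along the path the bonds change in one stage.

Where does the transition state lie? The transition state lies at 42% of the stretch of the path in which the bonds change. Keep your eye on C2-C9 there, the bond that breaks. At 42% of the stretch of the path in which the bonds change the electronic energy at B3LYP-D3(BJ)/def2-SVP in the gas phase is 35.1 kcal/mol above the minimum at the reactant end of the path, with C2-C9 at 2.17 Å (bond order 0.51).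

How high is the barrier, then? The calculation gives a 35.1 kcal/mol barrier in electronic energy above the minimum at the reactant end of the path at B3LYP-D3(BJ)/def2-SVP in the gas phase. Beside it stands a 39.8 kcal/mol barrier in electronic energy above the minimum at the reactant end of the path at ωB97M-V/def2-TZVP//B3LYP-D3(BJ)/def2-SVP in the gas phase.

Where does C2-C9 reach the middle of its own change? C2-C9 reaches half of its change at 43% of the stretch of the path in which the bonds change. And how far have the bond changes come at the transition state? Judged by how far the bond changes have come, the transition state is central.

Then look once more at C2-C9, now on the other side of the transition state. At 98% of the stretch of the path in which the bonds change the electronic energy at B3LYP-D3(BJ)/def2-SVP in the gas phase is 9.7 kcal/mol above the minimum at the reactant end of the path, with C2-C9 at 2.67 Å (bond order 0.08). The point at 98% of that stretch is not the path's end: its energy stands 12.5 kcal/mol above the minimum at the product end of the path. For the whole step, the calculation arrives at a -2.8 kcal/mol reaction energy in electronic energy between the minima at the two ends of the path at B3LYP-D3(BJ)/def2-SVP in the gas phase. This step's reaction energy is better taken from ωB97M-V/def2-TZVP, which on the same geometries gives +2.1 kcal/mol. In electronic energy the step is therefore uphill, not downhill.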